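How does this azide join this alkene to make a ring, and how do the bonds change on the way?

A good question, and the patient way to answer it is to begin at the reactant end of the path, where every bond stands as drawn. Here is the whole step: `N#Cc1ccc([N:9]=[N+:6]=[N-:5])cc1.N#C/[CH:2]=[CH:8]/C#N>>N#Cc1ccc([N:9]2[N:6]=[N:5][C@@H:8](C#N)[C@@H:2]2C#N)cc1`. The step drawn here, read from left to right, is a 1,3-dipolar cycloaddition of an azide to an alkene.

Read the left side atom by atom. The azide is a chain of three nitrogens: N9, N6 and N5. N9 is bonded to a benzene ring, and that ring carries a cyano group on the carbon opposite N9. N6 bears the formal positive charge and N5 the formal negative charge. The alkene has two carbons, C2 and C8, joined by a double bond, and each of them carries one hydrogen and one cyano group.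

Now read the right side. N9 is bonded to C2 and N5 is bonded to C8, so two new bonds form, N9-C2 and N5-C8. A ring of five atoms closes: N9, N6, N5, C8 and C2. N9-N6 drops to a single bond, and C2-C8 drops to a single bond. The cyano groups stay on their carbons.

The drawing goes this far, and the rest comes up as questions along the path. Two conventions come along with us. The setting, unless another is named: electronic energy, B3LYP-D3(BJ)/def2-SVP, the gas phase, with a barrier measured from the complex of the two partners. The charges are IAO charges and the bond orders are of Wiberg's kind, in the IAO basis.

Look at the two pairs of atoms bonded in the product, N9 with C2 and N5 with C8. 25% into the stretch of the path in which the bonds change, the electronic energy at B3LYP-D3(BJ)/def2-SVP in the gas phase stands at 16.9 kcal/mol above the complex of the two partners; N9-C2 is 2.29 Å long (bond order 0.14), N5-C8 is 2.40 Å long (0.13).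

Where does the transition state lie? 53% of the stretch of the path in which the bonds change lies before the transition state.

What do N9-C2 and N5-C8 look like at that spot? 53% into the stretch of the path in which the bonds change, the electronic energy at B3LYP-D3(BJ)/def2-SVP in the gas phase stands at 22.9 kcal/mol above the complex of the two partners; N9-C2 is 2.03 Å long (bond order 0.39), N5-C8 is 2.08 Å long (0.41).

The height of that saddle point comes out as a 22.9 kcal/mol barrier at B3LYP-D3(BJ)/def2-SVP in the gas phase, in electronic energy, above the complex of the two partners, beside a 26.2 kcal/mol barrier at ωB97M-V/def2-TZVP//B3LYP-D3(BJ)/def2-SVP in the gas phase, in electronic energy, above the complex of the two partners.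

How far have the two forming bonds come there, in bond order? The two forming bonds have made 42% of their change in bond order at the transition state, on average: by that measure (under 40% early, over 60% late) it is central; where it lies on the way, in per cent of the stretch, is another measure.

Which of the two stands further on at the transition state? N5-C8 and N9-C2 are about equally far along at the transition state.

Do N9-C2 and N5-C8 change one after the other, or as a pair? Along the path N5-C8 and N9-C2 change together. Along the path the bonds change in one stage.

At what point of the stretch does each bond reach the middle of its change? N9-C2 has made half of its change by 59% of the stretch of the path in which the bonds change, and N5-C8 has made half of its change by 58% of that stretch.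

Now return to the same pairs of atoms, N9 with C2 and N5 with C8. 76% into the stretch of the path in which the bonds change, the electronic energy at B3LYP-D3(BJ)/def2-SVP in the gas phase stands at 15.2 kcal/mol above the complex of the two partners; N9-C2 is 1.78 Å long (bond order 0.70), N5-C8 is 1.83 Å long (0.70).

At 76% of that stretch the path is not yet at its end: the energy there lies 22.6 kcal/mol above the minimum at the product end of the path. The calculation finds a reaction energy of -7.4 kcal/mol at B3LYP-D3(BJ)/def2-SVP in the gas phase, in electronic energy, between the minima at the two ends of the path.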